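Which bonds change in `Fc1ccccc1[C:3]#[N+:4][S-:9].[CH2:7]=[CH2:5]>>Fc1ccccc1[C:3]1=[N:4][S:9][CH2:5][CH2:7]1`, and how high is the barrier of this step? In `Fc1ccccc1[C:3]#[N+:4][S-:9]`, C3 carries a phenyl ring with a fluorine on the ring carbon next to the point of attachment, and this aryl ring is the sole substituent on the three-atom chain C3, N4, S9. In `[CH2:7]=[CH2:5]`, C5 and C7 each carry two hydrogens. As drawn, from left to right, this step is a 1,3-dipolar cycloaddition of a nitrile sulfide to an alkene.

N4 is the middle atom of the chain, joined to C3 by a triple bond and to S9 by a single bond, and it bears a formal positive charge. S9 is a terminal atom with a formal negative charge and carries no substituent. The two ends of the chain are therefore C3, with its aryl ring, and the bare S9. The alkene is a plain double bond between C5 and C7. Its two carbons bear the same groups, which makes the two ends of ethene equivalent, and the labels simply record which carbon ends up on which end of the chain.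

Two bonds form in this step. C3-C7 links the carbon end of the chain to one alkene carbon, and S9-C5 links the sulfur end to the other. C3-N4 drops from a triple to a double bond, and C7-C5 drops to a single bond. No hydrogen moves, and the aryl ring keeps all its bonds, the carbon-fluorine bond among them.

The product `Fc1ccccc1[C:3]1=[N:4][S:9][CH2:5][CH2:7]1` holds a new five-membered ring, and N4 and S9 carry no formal charge in it. C3 bears the aryl ring and C7 and is doubly bonded to N4, S9 bears N4 and C5, and C5 and C7 are methylene groups of the ring. Counted from the separated molecules; in this class two molecules meet at the saddle point; all at B3LYP-D3(BJ)/def2-SVP in the gas phase, the geometries and harmonic frequencies too. Vibrations keep half a quantum each even at absolute zero: the zero-point energy; its change on the way to the saddle point goes into the barrier. This reaction's barrier: 4.2 kcal/mol in electronic energy, 5.6 kcal/mol with zero-point energy; the correction is +1.4 kcal/mol. 491 reactions of the class are counted: their median correction is +1.0 kcal/mol, and four of five run from +0.7 kcal/mol to +1.3 kcal/mol. What to try on a further reaction of the class: add 1.0 kcal/mol, allow a margin of 0.3 kcal/mol; at least four cases in five stayed inside that. Here: 5.2 kcal/mol by the sum, 5.6 kcal/mol by the calculation: 0.4 kcal/mol apart, outside the margin.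

How often such an estimate holds was counted on some computed cases of the class; for further cases it may hold less often.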